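In `C[N+:5](=[CH2:7])[CH-:2][C:9](C(F)(F)F)=[C:8](C)[CH3:6]>>C[N:5]([CH3:7])/[CH:2]=[C:9](/C(F)(F)F)[C:8](C)=[CH2:6]`, the hydrogen H6 sits on C6, a methyl carbon bound to C8, and C8 bears a further methyl group; the carbon C7 at the receiving end is a methylene end bound to N5, which also carries a methyl group. The step drawn here, read from left to right, is a [1,6] shift of hydrogen from a methyl group, cis to the dipole on the far carbon of the vinyl group, to the methylene end of a vinyl azomethine ylide, giving an N-methyl-1-aminodiene.

On the left stands an uncharged molecule drawn with two formal charges. N5 is drawn positive and doubly bound to C7, while C2, which carries one hydrogen, is drawn negative and singly bound to N5 and C9. C9 bears the trifluoromethyl group and is doubly bound to C8. On the right stands a molecule with no formal charges: N5 is a neutral amine nitrogen with two methyl groups, one of them built on C7, and its third bond goes to C2. The chain C2, C9, C8, C6 is a diene, with N5 on its end carbon C2. H6-C7 is the new bond and H6-C6 is gone, as H6 passes from C6 to C7. N5-C7 drops to a single bond. C9-C2 rises to a double bond, C8-C9 drops to a single bond, and C6-C8 rises to a double bond, which makes C6 a methylene end.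

The geometries come from B3LYP-D3(BJ)/def2-SVP and stay the same at both levels; reaction energies are differences between the reactant and the product, each at its lowest located minimum; the comparison is of electronic energies in the gas phase. This step's reaction energy is -24.7 kcal/mol at B3LYP-D3(BJ)/def2-SVP and -28.5 kcal/mol at ωB97M-V/def2-TZVP: a shift of -3.8 kcal/mol. Over 127 counted steps of this class, the shift has its median at -4.5 kcal/mol; -5.7 kcal/mol to -3.3 kcal/mol holds eight of ten; among those counted, this step lies inside that span. On a further step of the class, the reaction energy at ωB97M-V/def2-TZVP is estimated as the one at B3LYP-D3(BJ)/def2-SVP less 4.5 kcal/mol, usually to within 1.2 kcal/mol (how far that span reaches from its median); that margin is on the change of level alone. On this step: -24.7 kcal/mol less 4.5 kcal/mol gives -29.2 kcal/mol; the value computed at ωB97M-V/def2-TZVP is -28.5 kcal/mol, 0.7 kcal/mol away, inside the margin; taken over unchanged, the value at B3LYP-D3(BJ)/def2-SVP would lie 3.8 kcal/mol from the one at ωB97M-V/def2-TZVP.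

How often such an estimate holds was counted on some computed cases of the class; for further cases it may hold less often.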